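`CC(=O)[CH:3]=[N+:6]=[N-:7].FC(F)[C:4]#[CH:1]>>CC(=O)[C@H:3]1[N:6]=[N:7][C:4](C(F)F)=[CH:1]1`

`O=S(=O)(c1ccccc1)[CH:3]=[N+:6]=[N-:7].FC(F)[C:4]#[CH:1]>>O=S(=O)(c1ccccc1)[C@H:3]1[N:6]=[N:7][C:4](C(F)F)=[CH:1]1`

The pair shown is made of two reactions of a single class: from left to right as drawn, a 1,3-dipolar cycloaddition of a diazo compound to an alkyne each time.

One swap separates the two drawings: the acetyl group of the acetyl member is a phenylsulfonyl group in the phenylsulfonyl member. The notes on the bonds cover both members at once.

Left-hand side: two separate molecules. One is the diazo compound, a chain of C3, N6 and N7, with a positive formal charge on N6 and a negative one on N7; C3 carries one hydrogen and the swapped group. The other is the alkyne, with the triple bond C1-C4, a hydrogen on C1 and a difluoromethyl group on C4.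

Right-hand side: one molecule with a five-membered ring, running C3, N6, N7, C4, C1 and back to C3. Two bonds are new there: C3-C1 and N7-C4, each joining an end of the chain to an end of the alkyne. No bond is gone outright. C3-N6 drops to a single bond, and C1-C4, triple on the left, is a double bond on the right. The formal charges on N6 and N7 are gone. On the right, C3 has four single bonds: to its hydrogen, to the swapped group, to N6 and to C1.

The swapped group sits on C3 on both sides, directly on an atom whose bonds change. In the acetyl member the atom bound to C3 is the carbonyl carbon; in the phenylsulfonyl member it is the sulfur, which also carries two oxygens and the phenyl ring.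

The structures of reactants and products were optimised once, at B3LYP-D3(BJ)/def2-SVP, and both levels use them; both reaction energies are defined alike: the difference between the separate, relaxed molecules of the two sides, with the left-hand side subtracted; lower means further towards the negative; at 1.0 kcal/mol or less apart, two reaction energies are too close to call; neither the kind of energy nor the medium changes: each number is an electronic reaction energy in the gas phase.

At B3LYP-D3(BJ)/def2-SVP the reaction energy of the acetyl member is -49.7 kcal/mol and that of the phenylsulfonyl member -60.8 kcal/mol; the phenylsulfonyl member's reaction energy is the lower of the two, by 11.1 kcal/mol.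

The reaction energies at B3LYP-D3(BJ)/def2-TZVP are -43.4 kcal/mol (the acetyl member) and -52.1 kcal/mol (the phenylsulfonyl member); the phenylsulfonyl member's reaction energy is the lower of the two, by 8.7 kcal/mol.

The difference, the phenylsulfonyl member's reaction energy less the acetyl member's, is what a formal exchange would cost or give: the phenylsulfonyl member's reaction forwards together with the acetyl member's backwards.

As the level changes, the acetyl member's reaction energy shifts by +6.3 kcal/mol, the phenylsulfonyl member's by +8.7 kcal/mol; the difference was -11.1 kcal/mol and becomes -8.7 kcal/mol: a change of 2.4 kcal/mol.

From 315 reactions of this class 329 pairs were formed and counted: 0.6 kcal/mol is the median size of a difference's change, 5.2 kcal/mol that of a reaction energy's shift; in eight pairs out of ten the change is 1.2 kcal/mol or less; for the 261 pairs that can be ranked at B3LYP-D3(BJ)/def2-SVP, the ranking at B3LYP-D3(BJ)/def2-TZVP is the same in 228, reversed in 3 and too close to call in 30; this pair was itself counted.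

Given a further pair from this class, the difference at B3LYP-D3(BJ)/def2-SVP is kept as the estimate at B3LYP-D3(BJ)/def2-TZVP, with 1.2 kcal/mol either way covering eight cases out of ten; the lower member stays the lower in 228 of 261 pairs that can be ranked; single reaction energies are shifted at least twice as much, 5.2 kcal/mol against 0.6 kcal/mol in the median; the counts compare one setting with the other and give no verdict on either level.

Held against that rule, this pair's difference changes by 2.4 kcal/mol, outside the rule's 1.2 kcal/mol; at B3LYP-D3(BJ)/def2-SVP as at B3LYP-D3(BJ)/def2-TZVP, the lower reaction energy belongs to the phenylsulfonyl member.

How often such an estimate holds was counted on some computed cases of the class; for further cases it may hold less often.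

B3LYP-D3(BJ)/def2-TZVP puts the reaction energies too high: on the same geometries ωB97M-V/def2-TZVP gives -52.1 kcal/mol for the acetyl member and -58.6 kcal/mol for the phenylsulfonyl member.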